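On seeing the reaction `[CH2:4](c1ccc(/C=C(\C)C(O)=O)cc1)[c:7]1cncs1.C1(c2ccccc2C([N:9]1[O:2])=O)=O>>n1c[c:7]([CH:4]c2ccc(/C=C(/C(O)=O)C)cc2)sc1.c1ccc2c(c1)C([N:9](C2=O)[OH:2])=O`, the forecaster reasoned that the electrophilic oxygen radical of the phthalimide oxyl would take H4 from C4. The forecaster had the structures, the bonds that change, the method and what was asked, but no number. The drawing shows a hydrogen atom transfer to the phthalimide N-oxyl radical.

The forecaster pictured C4 as a methylene carbon flanked by a phenylene ring and the thiazole attached through C7. The forecaster reasoned that the radical formed at C4 would be delocalised into both rings. The unsaturated acid arm in the para position should extend that delocalisation further. The forecaster concluded that the carbon-hydrogen bond at C4 would be weak, clearly weaker than a simple benzylic one. The electron-poor thiazole and the acceptor-substituted arene should reduce polar stabilisation somewhat. The forecaster argued that an oxyl radical would prefer a hydridic, electron-rich hydrogen donor. Only part of the benefit of the radical's stabilisation should appear at the transition state, since the rings would have to align with the breaking bond. Loss of zero-point energy in the stretching mode should lower the electronic barrier. Tightening of the associated partners should add back some free energy. The forecaster concluded with one figure for the barrier from these terms. The forecaster expected a stretched bond between C4 and H4 at the saddle. The bond from H4 to O2 should be clearly longer there than in the product. The forecaster assigned one length to each of these two bonds.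

The measure is gas-phase free energy (low modes after Grimme, at 298 K and 1 atm), from the complex of both partners. The origin of both energies and geometries is OrbMol v2, which is a neural network potential. The potential imitates ωB97M-V/def2-TZVPD. A small network taught on like steps at the potential's target DFT level adjusted the electronic energies and left the geometries unchanged.

For the removal of H4 from C4, the step has a barrier that comes to 16.6 kcal/mol. The blind forecast of 12.0 kcal/mol for the barrier lies 4.6 kcal/mol under the calculated value. The same step comes with a -3.0 kcal/mol reaction energy, between the path's two minima, the products staying together as one complex. Only one starting conformer and arrangement of the partners was followed.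

The geometries come next, beginning with the two bonds beside the transferred hydrogen's carbon and oxygen. The link from C4 into the thiazole appears in three pictures, with C4-C7 of length 1.50 Å at the start of the path, C4-C7 measuring 1.47 Å at the transition state and C4-C7 measuring 1.41 Å at the path's end. On the oxyl side, the three pictures have N9-O2 at 1.25 Å at the reactant end, N9-O2 measuring 1.31 Å in the transition structure and N9-O2 measuring 1.36 Å at the path's product end.

At the bond that breaks, the substrate has C4-H4 of length 1.09 Å at the path's start, and the saddle point has C4-H4 measuring 1.30 Å at the transition state. The forecast of 1.29 Å for C4-H4 is 0.01 Å shorter than the calculated value. At the bond that forms, the hydroxy imide has H4-O2 measuring 0.97 Å at the product end of the path, and the saddle point has H4-O2 at 1.27 Å in the transition structure. The guess of 1.23 Å for H4-O2 is 0.04 Å shorter than the calculated value. Thermal terms come from the uncorrected potential.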